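`O=[C:6]1[CH:2]=[C:9](c2ccccc2)[C@H:7]1C1CC1>>O=[C:6]=[CH:2]/[C:9](c1ccccc1)=[CH:7]/C1CC1`

`O=[C:6]1[CH:2]=[C:9](c2ccccc2)[C@H:7]1C(F)(F)F>>O=[C:6]=[CH:2]/[C:9](c1ccccc1)=[CH:7]/C(F)(F)F`

The two reactions shown share their class: either one, taken from left to right as drawn, is an electrocyclic ring opening of a cyclobutenone to a vinylketene.

The cyclopropyl member and the trifluoromethyl member start from the same skeleton: a four-membered ring of C6, C2, C9 and C7, with a ketone oxygen on C6, a phenyl ring on C9 and a double bond between C2 and C9. C7 carries one hydrogen and one further group, and that group is the one thing that separates the two members. On the left-hand side of each reaction stands the cyclobutenone; on the right-hand side stands one molecule again, the open-chain vinylketene, with the same atoms. C6-C7 breaks, and the four-membered ring is gone. C6-C2 rises to a double bond, which gives C6 two double bonds, one to oxygen and one to C2. C9-C7 rises to a double bond. C2-C9 drops to a single bond. In the cyclopropyl member the group on C7 is a cyclopropyl ring; in the trifluoromethyl member it is a trifluoromethyl group. On the left-hand side this group sits directly on C7, a ring atom bonded to C6 and C9, and so on an atom whose bonds change. On the right-hand side it sits on C7 again, now the end carbon of the C9-C7 double bond.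

What is compared throughout is the electronic reaction energy in the gas phase; reaction energies are ranked with their signs, the more negative being the lower, and not ranked at 1.0 kcal/mol or less apart; structures are not part of the comparison: reactants and products are those optimised at B3LYP-D3(BJ)/def2-SVP for both levels; right-hand side less left-hand side, taken between the reactant and the product, each at its lowest located minimum: that is either member's reaction energy. At B3LYP-D3(BJ)/def2-SVP, 0.0 kcal/mol is computed as the reaction energy of the cyclopropyl member, 4.1 kcal/mol as that of the trifluoromethyl member; the two differ by 4.1 kcal/mol, with the cyclopropyl member the lower. The reaction energies at B3LYP-D3(BJ)/def2-TZVP are -2.4 kcal/mol (the cyclopropyl member) and 1.2 kcal/mol (the trifluoromethyl member); the two differ by 3.6 kcal/mol, with the cyclopropyl member the lower. Subtracting the cyclopropyl member's reaction energy from the trifluoromethyl member's gives the energy of a formal exchange: the trifluoromethyl member's reaction forwards, the cyclopropyl member's backwards. The cyclopropyl member's reaction energy shifts by -2.4 kcal/mol between B3LYP-D3(BJ)/def2-SVP and B3LYP-D3(BJ)/def2-TZVP; the trifluoromethyl member's shifts by -2.9 kcal/mol; with its sign, the difference is +4.1 kcal/mol before and +3.6 kcal/mol after the change, 0.5 kcal/mol apart. For this class the count runs over 350 pairs, which draw on 307 reactions: the median sizes are 1.9 kcal/mol for the shift of a reaction energy and 0.7 kcal/mol for the change of a difference; in eight pairs out of ten the change stays at 1.4 kcal/mol or less; ranking is possible at B3LYP-D3(BJ)/def2-SVP for 259 pairs: at B3LYP-D3(BJ)/def2-TZVP the ranking comes out the same in 220, opposite in none, too close to call in 39; this pair was itself counted. If the pair is a new one of this class, no correction is applied: the difference at B3LYP-D3(BJ)/def2-SVP is taken over at B3LYP-D3(BJ)/def2-TZVP, and eight times out of ten that misses by 1.4 kcal/mol or less; the ranking is kept in 220 of 259 ranked pairs; one reaction energy alone shifts by 1.9 kcal/mol in the median, at least double the 0.7 kcal/mol of a difference; agreement between the two settings is counted; the accuracy of either level is a separate matter. For this pair the rule is off by 0.5 kcal/mol, a miss within the 1.4 kcal/mol that covers eight pairs in ten; at B3LYP-D3(BJ)/def2-SVP as at B3LYP-D3(BJ)/def2-TZVP, the lower reaction energy belongs to the cyclopropyl member.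

How often such an estimate holds was counted on some computed cases of the class; for further cases it may hold less often.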